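Notes on one step, for later. The forecaster saw the structures, the bonds that change, the level, the medium and the question asked; it saw no number of the calculation. The step as drawn:

`Fc1ccc(cc1)/[N:2]=[CH:5]/[C@@H]1C[C@@H]2C[C@H]1C=C2.O=[C:1]([C@H]1[N:8]([C:4]2=[CH:9]CCCC2)CCC1)[OH:6]>>[NH:2]([C@H:5]([C@@H]1C[C@@H]2C[C@H]1C=C2)[C@H:9]1CCCC/[C:4]1=[N+:8]1\CCC[C@H]1[C:1](=O)[O-:6])c1ccc(F)cc1`

The change drawn is an addition of a proline enamine to an imine.

Reading the structures first. The substrate is an imine: N2-C5 is drawn as a double bond, with a fluorophenyl ring on N2 and a bicyclic group on C5. The enamine partner has a five-membered proline ring and a six-membered ring. N8 belongs to the proline ring, C4-C9 is drawn as a double bond, and the acid group holds H6 on O6. Between the two sides, C5-C9 forms, N2-H6 forms and H6-O6 breaks. N8-C4 turns into a double bond, while C4-C9 and N2-C5 each drop to a single bond. The product is drawn with a positive N8 and a negative O6.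

The forecaster argued that charge separation would be costly in the gas phase, so the proton would have to move as the new bond formed. The forecaster reasoned that loosening the acid's contact with N2 would cost energy. It judged the imine only moderately electrophilic, and it thought that this would push the barrier up. It concluded that strong enamine donation and concerted protonation would hold the barrier down.

For C5-C9 at the saddle point, the forecaster expected a fairly advanced bond because a charged iminium would be developing. The forecaster judged the imine nitrogen considerably more basic than a carbonyl oxygen. It reasoned that the electrophile would need protonation to accept the enamine. It expected H6 to be roughly shared at the transition state and stretched from O6.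

Now the calculation. Structures and energies were produced by OrbMol v2, which is a neural network potential. The scale is gas-phase electronic energy, from the complex of the two partners.

How high is the step? The step has a barrier of 13.9 kcal/mol. The blind guess of 11.0 kcal/mol for the barrier was 2.9 kcal/mol too low. Next comes a reaction energy of -4.0 kcal/mol, between the path's two minima. Just one starting arrangement and conformer of the partners was followed.

On to the saddle point, beginning with the carbon-carbon contact. Its structure has C5-C9 of length 2.38 Å at the saddle. The forecast of 2.05 Å for C5-C9 came out 0.33 Å too short. The reference for that bond is a C5-C9 distance of 1.58 Å at the path's end.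

Wiberg bond orders come from GFN2-xTB. The saddle point holds C5-C9 with a bond order of 0.25 at the transition state, beside C4-C9 with a bond order of 1.47 and N8-C4 with a bond order of 1.31. Around the imine and the acid group, the same structure has N2-C5 with a bond order of 1.45 and O6-C1 with a bond order of 1.41.

Now the proton. On the nitrogen side, the saddle point has N2-H6 of length 1.06 Å in the transition structure. The partner figure is an N2-H6 distance of 1.02 Å at the end of the path. The bond orders of the proton's two bonds are N2-H6 with a bond order of 0.77 at the transition state and H6-O6 with a bond order of 0.12.

Last, the acid's own bond, which shows H6-O6 of length 0.98 Å in the path's first minimum. The optimised saddle point has H6-O6 at 1.58 Å at the saddle. The forecast of 1.25 Å for H6-O6 was 0.33 Å too short. The potential aims to copy ωB97M-V with def2-TZVPD. The energy of the saddle point was lowered by three tenths of a kcal/mol, to agree with DFT on steps of this kind. Zero-point energy is left out of the electronic energies, and a hydrogen moves in this step.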